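Bonds to make and break in `C[C:8]#[N+:3][N-:2]/[CH:4]=[N:9]/c1ccc(Cl)cc1>>C[c:8]1[n:3][n:2][cH:4][n:9]1-c1ccc(Cl)cc1`: C8-N9 is the one new bond, and no bond breaks outright. As drawn, from left to right, this step is a ring closure of an N-imidoyl nitrile imine to a 4H-1,2,4-triazole.

The reactant is an open chain with two formal charges on neighbouring nitrogens. C8 bears a methyl group and is triple-bonded to N3, which carries the positive charge. N3 is bonded to N2, which carries the negative charge. N2 is bonded to C4, a carbon with one hydrogen, and C4 is double-bonded to N9. N9 carries the para-chlorophenyl group. Closing the ring joins the two ends of this chain, C8 and N9. Written with alternating bonds, the ring has C8-N3 as a double bond in place of the triple one, N2-C4 rises to a double bond, and C4-N9 drops to a single bond. New in the product is a neutral five-membered ring, in which N9 is bonded to two ring carbons and the aryl group, and N3 and N2 carry no formal charge.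

Electronic energies in the gas phase, barriers from the reactant at its lowest located minimum; both levels on geometries from B3LYP-D3(BJ)/def2-SVP. This step's barrier reads 6.2 kcal/mol at B3LYP-D3(BJ)/def2-SVP and 4.8 kcal/mol at ωB97M-V/def2-TZVP, a move by -1.4 kcal/mol. Among the 65 steps of its class computed alike the median move is -1.1 kcal/mol; between -1.8 kcal/mol and -0.8 kcal/mol lie eight of ten: this step lies inside that span. For a next step computed alike expect the barrier at ωB97M-V/def2-TZVP within 0.7 kcal/mol of its barrier at B3LYP-D3(BJ)/def2-SVP plus the class's median: eight of ten or more of the steps counted came within the allowance. Taken as it is, this step's barrier at B3LYP-D3(BJ)/def2-SVP misses the one at ωB97M-V/def2-TZVP by 1.4 kcal/mol; with the median added it reads 5.1 kcal/mol and misses by 0.3 kcal/mol: within the allowance. This step belongs to the 65 steps counted.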